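`C[CH:2]=[C:3]=O.Fc1cc(F)cc([CH:5]=[O:1])c1>>C[C@H:2]1[C:3](=O)[O:1][C@H:5]1c1cc(F)cc(F)c1`

`C[CH:2]=[C:3]=O.COc1ccccc1[CH:5]=[O:1]>>COc1ccccc1[C@@H:5]1[C@H:2](C)[C:3](=O)[O:1]1`

The two reactions drawn here belong to one class: read from left to right, each is a [2+2] cycloaddition of a ketene with a carbonyl compound to a beta-lactone.

The 3,5-difluorophenyl member and the 2-methoxyphenyl member differ in one group, the aryl group on C5. In the 3,5-difluorophenyl member, that group is a benzene ring with fluorine on both carbons meta to C5; in the 2-methoxyphenyl member, it is a benzene ring with a methoxy group on one carbon ortho to C5. Methylketene is the other reactant in both members: C2 bears a methyl group and a hydrogen and is double-bonded to C3, and C3 is double-bonded to an oxygen atom that carries no label. In each aldehyde, C5 bears a hydrogen and the aryl group and is double-bonded to O1. Two bonds form in both reactions, C2-C5 and C3-O1, and no bond breaks outright. C2-C3 drops to a single bond, and C5-O1 drops to a single bond. C5 thus gains a bond to C2, and the changed group sits directly on that atom, with its fluorine atoms or its methoxy group on ring carbons beyond the point of attachment. Each product is a beta-lactone with a four-membered ring of three carbons and one oxygen. There, C2 carries the methyl group, C5 carries the aryl group, and C3 keeps its unlabelled oxygen as a carbonyl group.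

A gap is called only where it is larger than 1.0 kcal/mol; both members' barriers are counted from the separated molecules; both levels are asked on one set of geometries, optimised at B3LYP-D3(BJ)/def2-SVP; electronic energy and the gas phase hold for every barrier here. The 3,5-difluorophenyl member's barrier stands at 24.7 kcal/mol and the 2-methoxyphenyl member's at 23.3 kcal/mol at M06-2X/def2-TZVP; the gap is 1.4 kcal/mol, and the lower barrier is the 2-methoxyphenyl member's. At ωB97M-V/def2-TZVP one finds a barrier of 24.3 kcal/mol for the 3,5-difluorophenyl member and of 23.0 kcal/mol for the 2-methoxyphenyl member: the two lie 1.3 kcal/mol apart, and the 2-methoxyphenyl member has the lower barrier. Between M06-2X/def2-TZVP and ωB97M-V/def2-TZVP the two barriers move by -0.4 kcal/mol (the 3,5-difluorophenyl member) and -0.3 kcal/mol (the 2-methoxyphenyl member); the gap between the two, counted as the 2-methoxyphenyl member's barrier less the 3,5-difluorophenyl member's, changes from -1.4 kcal/mol to -1.3 kcal/mol, by 0.1 kcal/mol. Over 461 counted pairs, made of 357 reactions of this class, the sizes of the moves have these medians: 1.0 kcal/mol for a barrier, 0.2 kcal/mol for a gap; for eight of ten gaps the move is 0.6 kcal/mol or less; counted over the 335 pairs whose gap is called at M06-2X/def2-TZVP: the same order at ωB97M-V/def2-TZVP in 322, the other order in none, too close to call in 13; this pair is among those counted. As for a further pair of this class, take the gap at M06-2X/def2-TZVP as the estimate of the gap at ωB97M-V/def2-TZVP, usually to within 0.6 kcal/mol; a single barrier is another matter: its median move, 1.0 kcal/mol, is at least twice the gap's, 0.2 kcal/mol; the 0.6 kcal/mol comes from the spread of the gaps' moves and holds nothing of the error of either level. This pair's own move of the gap, 0.1 kcal/mol, lies within the 0.6 kcal/mol of eight in ten; the 2-methoxyphenyl member has the lower barrier at M06-2X/def2-TZVP and at ωB97M-V/def2-TZVP alike: the order holds.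

How often such an estimate holds was counted on some computed cases of the class; for further cases it may hold less often.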